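`CC(C)(c1cccc(F)c1)[C:6]#[CH:5].C[S:8][OH:2]`

C6-H2 and C5-S8 have to be made and O2-H2 has to be broken in `CC(C)(c1cccc(F)c1)[C:6]#[CH:5].C[S:8][OH:2]>>CC(C)(c1cccc(F)c1)/[CH:6]=[CH:5]/[S@@:8](C)=[O:2]`. The step drawn here, read from left to right, is a syn addition of a sulfenic acid to an alkyne over five centres, giving the vinyl sulfoxide. The alkyne is `[CH:5]#[C:6]C(C)(C)c1cccc(F)c1`, and its triple bond joins the terminal carbon C5, which carries one hydrogen, to the internal carbon C6, which carries a quaternary carbon. That quaternary carbon holds two methyl groups and a benzene ring with a fluorine in the meta position to the point of attachment. The partner, `C[S:8][OH:2]`, is methanesulfenic acid: S8 bears a methyl group and O2, and O2 bears H2. H2 passes from O2 to C6, and S8 attaches to C5. In the product, C6-C5 is a double bond and the link between sulfur and oxygen is drawn double, which makes S8 the sulfur of a sulfoxide, bearing O2, its methyl group and C5. C6 now bears the former H2 and the quaternary carbon, C5 bears its own hydrogen and S8, and S8 and the quaternary carbon stand on opposite sides of the new double bond. In this class two molecules meet at the saddle point; level, geometries and harmonic frequencies: B3LYP-D3(BJ)/def2-SVP, gas phase; both barriers count from the separated molecules. The energy that vibrations keep at absolute zero, the zero-point energy, differs between starting point and saddle point: that difference is added to the electronic barrier. The correction of -1.3 kcal/mol carries this step's electronic barrier, 8.4 kcal/mol, to the barrier with zero-point energy, 7.1 kcal/mol. Over 338 counted steps of the class: a median correction of -1.3 kcal/mol, -1.6 kcal/mol to -0.7 kcal/mol for four in five; this step's correction lies inside that range. The electronic barrier of a further step, lowered by 1.3 kcal/mol, estimates the barrier with zero-point energy; the margin, 0.6 kcal/mol, was enough for at least four in five counted steps. Here: 7.1 kcal/mol with the median correction, 7.1 kcal/mol by the calculation: 0.0 kcal/mol apart, inside the margin.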